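Which bonds have to be made and broken in `C[N+:5](=[CH2:4])[N-:3]C(=O)C(F)(F)F.FC(F)(F)[C:1]#[CH:9]>>C[N:5]1[CH2:4][C:1](C(F)(F)F)=[CH:9][N:3]1C(=O)C(F)(F)F`, and what barrier does the calculation give for this step?

As drawn, from left to right, this step is a 1,3-dipolar cycloaddition of an azomethine imine to an alkyne.

C4-C1 has to be made, joining the methylene carbon of the azomethine imine to the alkyne carbon that carries the trifluoromethyl group, and N3-C9 has to be made, joining the acylated nitrogen to the alkyne carbon that carries one hydrogen. No bond breaks outright: C4-N5 drops to a single bond, and C1-C9 drops from a triple to a double bond. The azomethine imine offers a chain of three atoms to the alkyne. C4 at one end has two hydrogens and is double-bonded to N5. N5 in the middle bears a methyl group and the formal positive charge. N3 at the other end bears the formal negative charge and a trifluoroacetyl group, whose carbonyl carbon is bonded directly to N3. The alkyne is terminal, with C9 as its end carbon. The product is a neutral five-membered ring, running N3, N5, C4, C1, C9 and back to N3. In that ring C1 is bonded to C4, to C9 and to its trifluoromethyl group, and it has no hydrogen, while C9 is bonded to N3 and to C1 and has one hydrogen.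

One level serves throughout, B3LYP-D3(BJ)/def2-SVP, and the energies are electronic; a solvent model enters by single points alone, on the geometries optimised in the gas phase; barriers are heights above the separated molecules. This step's barrier is 6.0 kcal/mol in a conductor-like polarizable continuum model of acetonitrile and 5.0 kcal/mol in the SMD (solvation model based on density) continuum model of acetonitrile, and the shift is -1.0 kcal/mol. Looking at all 207 counted steps of this class, the shift of the barrier has -0.7 kcal/mol as its median and -1.3 kcal/mol to -0.3 kcal/mol as the span of eight in ten; this step is one of the counted; it lies within that span. If a further step of this class is in question, take 0.7 kcal/mol off the value in the conductor-like model of acetonitrile, and the result estimates that step's barrier in the SMD model of acetonitrile; the margin that goes with the estimate is 0.6 kcal/mol, the span's greatest distance from the median; the margin is as wide as the shift scatters in the class and says nothing of a model's accuracy; more than half of the median shift is margin here (0.6 kcal/mol of 0.7 kcal/mol): the direction carries to a further step, the size much less so. This step's barrier by the rule is 6.0 kcal/mol less 0.7 kcal/mol, which is 5.3 kcal/mol; computed in the SMD model of acetonitrile, the barrier is 5.0 kcal/mol, a distance of 0.3 kcal/mol, inside the margin; the barrier in the conductor-like model of acetonitrile, left as it is, lies 1.0 kcal/mol from the value computed in the SMD model of acetonitrile.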